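`CC[N:6]=[N+:5]=[N-:8].C/[CH:2]=[CH:1]/C>>CC[N:6]1[N:5]=[N:8][C@@H:1](C)[C@@H:2]1C`

`C[N:6]=[N+:5]=[N-:8].C/[CH:2]=[CH:1]/C>>C[N:6]1[N:5]=[N:8][C@@H:1](C)[C@@H:2]1C`

The pair shown is made of two reactions of a single class: each time, from left to right as drawn, a 1,3-dipolar cycloaddition of an azide to an alkene.

The single change between the two structures lies on N6: the ethyl member bears an ethyl group there, the methyl member a methyl group. In both members the left-hand side holds two separate molecules, an azide with the nitrogen chain N6, N5, N8 and an alkene with the double bond C2-C1; N5 and N8 carry opposite formal charges. The right-hand side holds one molecule, a five-membered ring of N6, N5, N8, C1 and C2, with no formal charges. This ring has two new bonds that the left-hand side lacks: N6-C2 forms, and N8-C1 forms. N6-N5 drops to a single bond, and C2-C1 drops to a single bond. The changed group sits on an atom whose bonds change, N6, on each side: on the left-hand side on the end nitrogen of the azide, on the right-hand side on the ring nitrogen bonded to N5 and C2.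

Gas phase and electronic energy are common to the four reaction energies; the same structures, those optimised at B3LYP-D3(BJ)/def2-SVP, are used at both levels; lower means further towards the negative; at 1.0 kcal/mol or less apart, two reaction energies are too close to call; either member's reaction energy is a difference between the separate, relaxed molecules of the two sides: right-hand side less left-hand side.

The ethyl member's reaction energy at B3LYP/def2-SVP amounts to -22.1 kcal/mol, the methyl member's to -23.3 kcal/mol: the methyl member is lower in reaction energy by 1.2 kcal/mol.

At B3LYP-D3(BJ)/def2-SVP, -29.0 kcal/mol is computed as the reaction energy of the ethyl member, -29.6 kcal/mol as that of the methyl member: a difference of 0.6 kcal/mol, too close to call.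

The difference, the methyl member's reaction energy less the ethyl member's, is itself a reaction energy: that of a formal exchange, the methyl member's reaction run forwards and the ethyl member's run backwards.

On going from B3LYP/def2-SVP to B3LYP-D3(BJ)/def2-SVP the reaction energy of the ethyl member shifts by -6.9 kcal/mol, the one of the methyl member by -6.3 kcal/mol; the difference between the two changes by 0.6 kcal/mol, from -1.2 kcal/mol to -0.6 kcal/mol.

For this class the count runs over 837 pairs, which draw on 758 reactions: 0.6 kcal/mol is the median size of a difference's change, 7.1 kcal/mol that of a reaction energy's shift; in eight pairs out of ten the change is 1.2 kcal/mol or less; of 578 pairs with a lower member at B3LYP/def2-SVP, that member is still the lower at B3LYP-D3(BJ)/def2-SVP in 501, the other one in none, and the call is too close in 77; this pair was itself counted for the class.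

Given a further pair from this class, carry the difference at B3LYP/def2-SVP over unchanged; eight times out of ten the difference at B3LYP-D3(BJ)/def2-SVP lies within 1.2 kcal/mol of that; of the 578 ranked pairs the ranking survives in 501; single reaction energies are shifted at least twice as much, 7.1 kcal/mol against 0.6 kcal/mol in the median; agreement between the two settings is counted; the accuracy of either level is a separate matter.

Held against that rule, this pair's difference changes by 0.6 kcal/mol, within the rule's 1.2 kcal/mol; and a ranking is possible at B3LYP/def2-SVP (the methyl member lower) but not at B3LYP-D3(BJ)/def2-SVP.

How often such an estimate holds was counted on some computed cases of the class; for further cases it may hold less often.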